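The question set is this: trace the step `c1ccc([N+:6](=[CH2:7])[O-:8])cc1.COC(=O)OC[C:2]#[CH:1]>>COC(=O)OC[C:2]1=[CH:1][CH2:7][N:6](c2ccccc2)[O:8]1` along its path from the reactant end, and state where the transition state lies and how high its barrier stands.

At the reactant end stand two separate molecules, `c1ccc([N+:6](=[CH2:7])[O-:8])cc1` and `COC(=O)OC[C:2]#[CH:1]`. In the nitrone, C7 is a methylene carbon with a double bond to N6. N6 also bears the phenyl ring and O8, and the drawing puts a formal positive charge on N6 and a formal negative charge on O8. In the alkyne, C1 and C2 share a triple bond. C1 carries a hydrogen. C2 carries a methylene group, and through its oxygen that group leads on to the methyl carbonate group.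

As drawn, from left to right, this step is a 1,3-dipolar cycloaddition of a nitrone to an alkyne.

Reading the two sides of the drawing, two new bonds are needed: C7-C1 forms and O8-C2 forms. The drawn product `COC(=O)OC[C:2]1=[CH:1][CH2:7][N:6](c2ccccc2)[O:8]1` has a ring of five atoms. Its members are C2, C1, C7, N6 and O8, with the phenyl ring on N6 and the side chain with the carbonate group on C2. C7-N6 drops to a single bond. C1, triply bonded to C2 in the alkyne, is doubly bonded to C2 in the ring.

Energies come next, and with them one convention: unless something else is named, an energy here is an electronic energy at B3LYP-D3(BJ)/def2-SVP in the gas phase and a barrier is counted from the complex of the two partners. For the bonds, bond orders are Wiberg bond orders in the IAO basis and charges are IAO charges. The path has a single stage.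

Where does the transition state lie? The transition state lies at 39% of the stretch of the path in which the bonds change. In the calculation, the atoms to look at there are C7 with C1 and O8 with C2: once 39% of the stretch of the path in which the bonds change lies behind, the electronic energy at B3LYP-D3(BJ)/def2-SVP in the gas phase has come to 11.2 kcal/mol above the complex of the two partners; C7-C1 measures 2.19 Å (bond order 0.35), O8-C2 measures 2.17 Å (0.27).

How high is the barrier to that point? The computed profile shows an 11.2 kcal/mol barrier in electronic energy above the complex of the two partners at B3LYP-D3(BJ)/def2-SVP in the gas phase. Beside it stands a 14.1 kcal/mol barrier in electronic energy above the complex of the two partners at ωB97M-V/def2-TZVP//B3LYP-D3(BJ)/def2-SVP in the gas phase.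

How far have the two forming bonds changed at the transition state? The two forming bonds have made 30% of their change in bond order at the transition state, on average: by that measure (under 40% early, over 60% late) it is early; where it lies on the way, in per cent of the stretch, is another measure.

Then C7-C1 and O8-C2 are again the bonds to read: once 97% of the stretch of the path in which the bonds change lies behind, the electronic energy at B3LYP-D3(BJ)/def2-SVP in the gas phase has come to 34.1 kcal/mol below the complex of the two partners; C7-C1 measures 1.56 Å (bond order 0.97), O8-C2 measures 1.49 Å (0.94). The point at 97% of that stretch is not the path's end: its energy stands 13.5 kcal/mol above the minimum at the product end of the path. The calculation gives a reaction energy that comes to -47.6 kcal/mol in electronic energy between the minima at the two ends of the path at B3LYP-D3(BJ)/def2-SVP in the gas phase.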